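`C[C:4]1=[C:9](c2ccncc2)[CH2:7][C:8](=O)[O:2][CH2:3]1>>C[C:4]([C:9](c1ccncc1)=[CH2:7])=[CH2:3].O=[C:8]=[O:2]`

`C[C:4]1=[C:9](F)[CH2:7][C:8](=O)[O:2][CH2:3]1>>C[C:4]([C:9](F)=[CH2:7])=[CH2:3].O=[C:8]=[O:2]`

One class holds both reactions shown: taken from left to right as drawn, either one is a retro-hetero-Diels-Alder loss of carbon dioxide from a 3,6-dihydro-2-pyranone to a diene.

One group separates the two structures: the 4-pyridyl member carries a 4-pyridyl ring on C9, and the fluoro member carries a fluorine atom there. On the left-hand side of each reaction stands one molecule, a six-membered ring of C4, C9, C7, C8, O2 and C3, with a carbonyl oxygen on C8 and a double bond between C4 and C9. On the right-hand side stand two molecules: an open-chain diene, its carbon skeleton running C3, C4, C9, C7, and carbon dioxide, which holds C8, O2 and the carbonyl oxygen. In both reactions C7-C8 breaks and C3-O2 breaks, and the ring is gone. C7-C9 rises to a double bond, C4-C3 rises to a double bond, and O2-C8 rises to a double bond. C9-C4 drops to a single bond. The changed group sits on C9 on each side, on an atom whose bonds change. C7 and C4, also such atoms, lie next to C9. On the left-hand side C3 and C8 stand one bond further off; on the right-hand side C3 does, and C8 belongs to the carbon dioxide.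

Only the level changes; the reaction energies stay electronic and in the gas phase; a reaction energy is, for both members, the difference between the separate, relaxed molecules of the two sides, left-hand side subtracted from right-hand side; the structures of reactants and products were optimised once, at B3LYP-D3(BJ)/def2-SVP, and both levels use them; a difference of 1.0 kcal/mol or less is too close to call; above that, the lower reaction energy is the more negative or less positive one.

The 4-pyridyl member's reaction energy at B3LYP-D3(BJ)/def2-SVP amounts to 4.1 kcal/mol, the fluoro member's to 1.7 kcal/mol: a difference of 2.4 kcal/mol, and the fluoro member lies lower.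

At ωB97M-V/def2-TZVP, 2.7 kcal/mol is computed as the reaction energy of the 4-pyridyl member, 0.7 kcal/mol as that of the fluoro member; the difference comes to 2.0 kcal/mol, and the lower value belongs to the fluoro member.

On paper, the fluoro member's reaction forwards and the 4-pyridyl member's backwards add up to an exchange, whose energy is the fluoro member's reaction energy less the 4-pyridyl member's.

Between B3LYP-D3(BJ)/def2-SVP and ωB97M-V/def2-TZVP the shifts in reaction energy are -1.4 kcal/mol for the 4-pyridyl member, -1.0 kcal/mol for the fluoro member; the difference between the two changes by 0.4 kcal/mol, from -2.4 kcal/mol to -2.0 kcal/mol.

The count for this class covers 387 pairs built from 306 reactions: a pair's difference changes by a median of 0.4 kcal/mol, against 1.3 kcal/mol for a reaction energy alone, both as sizes; in eight pairs out of ten the change is 1.2 kcal/mol or less; 285 pairs can be ranked at B3LYP-D3(BJ)/def2-SVP, and at ωB97M-V/def2-TZVP the ranking is unchanged in 254, reversed in none and lost, as too close, in 31; this pair is part of that count.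

Given a further pair from this class, no correction is applied: the difference at B3LYP-D3(BJ)/def2-SVP is taken over at ωB97M-V/def2-TZVP, and eight times out of ten that misses by 1.2 kcal/mol or less; in 254 of the 285 ranked pairs the lower member stays the same; for a single reaction energy the median shift is 1.3 kcal/mol, two times the difference's 0.4 kcal/mol or more; agreement between the two settings is counted; the accuracy of either level is a separate matter.

The rule, applied to this pair, misses by 0.4 kcal/mol, within the 1.2 kcal/mol allowed; the ranking is the same both times: the fluoro member lies lower at B3LYP-D3(BJ)/def2-SVP and at ωB97M-V/def2-TZVP.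

How often such an estimate holds was counted on some computed cases of the class; for further cases it may hold less often.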